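The question is how high the barrier of `Cc1cc(n(-c2ccccc2)n1)C[N:6](Cc1n(nc(c1)C)-c1ccccc1)CCC[CH2:2][Br:5]>>c1cccc(-n2c(C[N+:6]3(Cc4n(nc(c4)C)-c4ccccc4)[CH2:2]CCC3)cc(n2)C)c1.[Br-:5]` is and how long N6-C2 and C2-Br5 are at its transition state.

The forecaster reasoned that a neutral molecule giving a cation and a bromide anion would have to separate charge, and that nothing in the gas phase would stabilise this. The forecaster argued that this separation would raise the barrier. What happens here is a displacement of bromide by an amine of the same chain, which closes a ring.

The forecaster expected several features to lower the cost. Bromide was expected to be a good leaving group, and C2 was expected to be an unhindered primary carbon. The forecaster judged N6 a fairly basic centre, although it thought the two arms slightly electron-withdrawing. Closing the five-membered ring should cost little entropy, since only a few chain rotors would freeze. The pyrazole and phenyl groups should stabilise the developing charges, and the departing bromide might find weak contacts with nearby carbon-hydrogen bonds. Against this, the forecaster reasoned that the short tether would bend the N6, C2, Br5 angle and cost some orbital overlap. The forecaster balanced these effects into one guess for the barrier.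

For C2-Br5 the forecaster reasoned that the leaving group would have to depart before the ions could gain enough electrostatic attraction, so it expected this bond to stretch. The forecaster expected N6-C2 to be fairly advanced yet above its final length, and it reasoned from the ring constraint to its figure.

Behind coordinates and energies stands the neural network potential OrbMol v2. Energies are gas-phase free energy (298 K and 1 atm, low modes treated after Grimme), measured from the minimum at the start of the path.

How large is the barrier? The calculation shows a 26.7 kcal/mol barrier. The blind forecast of 23.0 kcal/mol for the barrier ended up 3.7 kcal/mol too low. The balance of the step is a -0.5 kcal/mol reaction energy from start to end of the path, where the products stay together as an ion pair. The barrier rests on one starting conformer.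

Now the two bonds. Bond orders are Wiberg values, from GFN2-xTB. The product has N6-C2 of length 1.51 Å in the path's last minimum. The saddle point has N6-C2 of length 2.00 Å at the transition state and N6-C2 with a bond order of 0.35. The guess of 2.05 Å for N6-C2 proved 0.05 Å too long. The optimised reactant has C2-Br5 measuring 1.95 Å in the path's first minimum. The transition state has C2-Br5 measuring 2.52 Å at the saddle point and C2-Br5 with a bond order of 0.53. The guess of 2.55 Å for C2-Br5 ended up 0.03 Å too long. The potential was fitted to ωB97M-V in def2-TZVPD.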